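I start with the drawing: `CC[C:3](=[O:1])/[C:2](Cl)=[C:8](/C)[O:9][SiH3:5]>>CC/[C:3]([O:1][SiH3:5])=[C:2](\Cl)[C:8](C)=[O:9]`. C3 carries an ethyl group and is double-bonded to O1. C2 sits next to it and carries the chlorine. C8 carries a methyl group and O9, and O9 carries the silyl group through Si5.

As drawn, from left to right, this step is a 1,5-shift of a silyl group between the two oxygens of a silyl enol ether of a 1,3-dicarbonyl compound.

O1-Si5 forms and O9-Si5 breaks. C3-C2 rises to a double bond, and C8-O9 rises to a double bond. O1-C3 drops to a single bond, and C2-C8 drops to a single bond.

How hard should that be? The forecaster pictured silicon bound to O9 and O1 at once at the saddle point. It reasoned that silicon would accept that arrangement readily. The forecaster thought O1 would lie near silicon in the reactant, so that little distortion would be needed. It judged that the chlorine on C2 would be a spectator. The forecaster expected a moderate barrier.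

The two ends deserve a thought as well. The forecaster reasoned that the two sides would be near mirror images, with ethyl and methyl swapped. It reasoned that a slight preference for the larger alkyl group beside the carbonyl would favour the reactant. The forecaster expected a step close to thermoneutral and slightly uphill.

Now I need an energy. What follows is electronic energy at ωB97M-V/def2-TZVP on geometries from B3LYP-D3(BJ)/def2-SVP in the gas phase wherever nothing else is named, with each barrier counted from the reactant at its lowest located minimum. The calculation finds a barrier in electronic energy above the reactant at its lowest located minimum at ωB97M-V/def2-TZVP//B3LYP-D3(BJ)/def2-SVP in the gas phase that comes to 5.2 kcal/mol. As to the height of the climb, the blind forecast of 21.0 kcal/mol for the barrier in electronic energy above the reactant at its lowest located minimum at ωB97M-V/def2-TZVP//B3LYP-D3(BJ)/def2-SVP in the gas phase was 15.8 kcal/mol too high.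

I take that bare electronic value as my reference. Zero-point energy comes next, and here I write down a barrier in electronic energy with zero-point energy above the reactant at its lowest located minimum at ωB97M-V/def2-TZVP//B3LYP-D3(BJ)/def2-SVP in the gas phase that comes to 5.0 kcal/mol. Enthalpy follows, and it gives a barrier in enthalpy above the reactant at its lowest located minimum at ωB97M-V/def2-TZVP//B3LYP-D3(BJ)/def2-SVP in the gas phase that comes to 4.6 kcal/mol.

The free energy of activation is the gap in free energy between the saddle point and the reactant, the quantity on which a rate depends. With harmonic modes I get a barrier in free energy (harmonic, 1 atm) above the reactant at its lowest located minimum at ωB97M-V/def2-TZVP//B3LYP-D3(BJ)/def2-SVP in the gas phase that comes to 5.7 kcal/mol. Going from electronic energy to free energy (harmonic, 1 atm) at B3LYP-D3(BJ)/def2-SVP in the gas phase moves the barrier, counted from the reactant at its lowest located minimum, by 0.5 kcal/mol, which counts as about the same. Changing the standard state leaves me with a barrier in free energy (harmonic, 1 M) above the reactant at its lowest located minimum at ωB97M-V/def2-TZVP//B3LYP-D3(BJ)/def2-SVP in the gas phase that comes to 5.7 kcal/mol.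

Now the low modes. Their treatment gives a barrier in free energy (low modes after Grimme, 1 atm) above the reactant at its lowest located minimum at ωB97M-V/def2-TZVP//B3LYP-D3(BJ)/def2-SVP in the gas phase that comes to 5.5 kcal/mol. At the molar standard state that treatment yields a barrier in free energy (low modes after Grimme, 1 M) above the reactant at its lowest located minimum at ωB97M-V/def2-TZVP//B3LYP-D3(BJ)/def2-SVP in the gas phase that comes to 5.5 kcal/mol.

Where does the count start? The minimum at the reactant end of the path is a starting point of its own, and from it I read a barrier in electronic energy above the minimum at the reactant end of the path at ωB97M-V/def2-TZVP//B3LYP-D3(BJ)/def2-SVP in the gas phase that comes to 5.2 kcal/mol.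

Where does the step lead? The path ends with a reaction energy in electronic energy between the minima at the two ends of the path at ωB97M-V/def2-TZVP//B3LYP-D3(BJ)/def2-SVP in the gas phase that comes to 0.7 kcal/mol. I also note a reaction energy in electronic energy between the minima at the two ends of the path at B3LYP-D3(BJ)/def2-SVP in the gas phase that comes to 0.6 kcal/mol. The two sides show a reaction energy in electronic energy between the separate, relaxed molecules of the two sides at ωB97M-V/def2-TZVP//B3LYP-D3(BJ)/def2-SVP in the gas phase that comes to 0.2 kcal/mol. The blind forecast of 0.5 kcal/mol for the reaction energy in electronic energy between the separate, relaxed molecules of the two sides at ωB97M-V/def2-TZVP//B3LYP-D3(BJ)/def2-SVP in the gas phase was 0.3 kcal/mol too high, which counts as a hit.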